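The bonds that have to go in `C/C(C1OCCO1)=[C:6]1/[CH2:8][C:1](=O)[O:9]1>>CC(C1OCCO1)=[C:6]=[CH2:8].O=[C:1]=[O:9]` are C8-C1 and O9-C6. The step drawn here, read from left to right, is a loss of carbon dioxide from a 4-alkylidene beta-lactone to an allene. No pair of atoms that stands apart on the left is joined on the right. C8-C6 rises to a double bond, and C1-O9 rises to a double bond. The molecule on the left, `C/C(=[C:6]1/[CH2:8][C:1](=O)[O:9]1)C1OCCO1`, holds a four-membered ring of C6, C8, C1 and O9. C6 has O9 and C8 as its ring partners and a double bond out of the ring to a carbon that bears a methyl group and a five-membered ring with two oxygens; the attached carbon of that ring stands between both oxygens. C8 is a methylene between C6 and C1. C1 is the carbonyl carbon of the lactone, with its own doubly bonded oxygen beside O9. On the right stand two separate molecules. The allene `[CH2:8]=[C:6]=C(C)C1OCCO1` has C6 as its central carbon, with one double bond to C8, now a terminal methylene, and the other to the carbon that bears the methyl group and the five-membered ring. Carbon dioxide, `O=[C:1]=[O:9]`, is made up of C1, O9 and the carbonyl oxygen, with C1 doubly bonded to both oxygens. Both levels are run on one set of geometries, from B3LYP-D3(BJ)/def2-SVP; electronic energies in the gas phase are used throughout; a reaction energy is the difference between the separate, relaxed molecules of the two sides. For this step the calculation gives a reaction energy of -0.5 kcal/mol at B3LYP/def2-SVP and of 2.9 kcal/mol at B3LYP-D3(BJ)/def2-SVP: the reaction energy shifts by +3.4 kcal/mol; the reaction energy's sign turns between the two levels. Within the class, over 60 counted steps, the same change of level shifts the reaction energy by +3.3 kcal/mol in the median, by +2.9 kcal/mol to +4.5 kcal/mol in eight of ten; this step, one of those counted, lies inside that span. With a further step of this class in hand, the estimate of the reaction energy at B3LYP-D3(BJ)/def2-SVP is the value at B3LYP/def2-SVP plus 3.3 kcal/mol, allowing 1.2 kcal/mol, as far as that span reaches from the median; what the margin covers is the shift's spread among the counted steps, not the error of either level. Applied to this step, the rule turns -0.5 kcal/mol into 2.8 kcal/mol (plus 3.3 kcal/mol); at B3LYP-D3(BJ)/def2-SVP the calculation gives 2.9 kcal/mol; the difference, 0.1 kcal/mol, is inside the margin.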